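One group is swapped and nothing else: a 2-furyl group in one alkyne, a cyclopropyl group in the other. The 2-furyl alkyne is `C#CC(C)(C)c1ccco1` and the cyclopropyl alkyne is `C#CC(C)(C)C1CC1`. Each meets the same ketene, `O=C=C(Cl)Cl`, with its two chlorines on one carbon. The 2-furyl reaction is drawn as `O=[C:1]=[C:4](Cl)Cl.CC(C)(c1ccco1)[C:5]#[CH:2]>>CC(C)(c1ccco1)[C:5]1=[CH:2][C:4](Cl)(Cl)[C:1]1=O`, and the cyclopropyl reaction differs from it only in the swapped group. Two bonds form: C4-C2 at the terminal alkyne carbon and C1-C5 at the inner one. The drawn product has a four-membered ring.

The swapped group sits on neither of these reacting atoms. It hangs on the carbon with the two methyl groups, and that carbon is bonded to C5, an atom that gains a bond. How high is the barrier with each group? How far has each new bond come at the transition state? Where does the step end?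

For the energies, the level is ωB97M-V/def2-TZVP//B3LYP-D3(BJ)/def2-SVP in the gas phase, the energies are given in electronic energy and a barrier is counted from the separated molecules, unless something else is named. In the calculation, from the cyclopropyl member to the 2-furyl member the barrier in electronic energy above the separated molecules at ωB97M-V/def2-TZVP//B3LYP-D3(BJ)/def2-SVP in the gas phase goes down by 1.4 kcal/mol, from 18.3 kcal/mol to 16.9 kcal/mol.

Now the two transition states. For bonds and charges, by bond order is meant the Wiberg bond order in the IAO basis, by charge the IAO charge, at B3LYP-D3(BJ)/def2-SVP. The group stands closest to C5, and the bond to look at then is C1-C5. How far has it come? The share of its change in bond order that C1-C5 has made at the transition state of the 2-furyl member, 51%, is smaller than that at the transition state of the cyclopropyl member, 57%. And the other new bond, along with the charges on the reacting carbons? The two members are about the same in the share of its change in bond order that C4-C2 has made, the charge on C4, the charge on C1, the charge on C5 and the charge on C2, all at the transition state.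

Setting the two new bonds against each other inside each member, at the transition state of the 2-furyl member, C1-C5 is further along than C4-C2, and at the transition state of the cyclopropyl member, C1-C5 is further along than C4-C2. Along the path as a whole, the transition state is early in both members.

The step ends at the cyclobutenones `CC(C)(C1=CC(Cl)(Cl)C1=O)c1ccco1` and `CC(C)(C1=CC(Cl)(Cl)C1=O)C1CC1`. Setting these products against their starting molecules, the reaction energy in electronic energy between the separate, relaxed molecules of the two sides at ωB97M-V/def2-TZVP//B3LYP-D3(BJ)/def2-SVP in the gas phase for the 2-furyl member, -56.8 kcal/mol, is lower than that for the cyclopropyl member, -55.7 kcal/mol.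

The method that built the geometries has its own pair of barriers, and the barrier in electronic energy above the separated molecules at B3LYP-D3(BJ)/def2-SVP in the gas phase for the cyclopropyl member, 10.7 kcal/mol, is higher than that for the 2-furyl member, 9.2 kcal/mol.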